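Which number is "the barrier" of this step, when several can be quoted for one saddle point?

Start with the drawing, `CO[c:7]1[cH:4][cH:3]o[cH:2]1.COCC[CH:8]=[O:5]>>COCC[C@@H:8]1[C@@H:3]2O[C@@H:2]([C:7](OC)=[CH:4]2)[O:5]1`. On the left stands a five-membered ring with one oxygen. C2 and C3 are the two carbons next to that ring oxygen. A methoxy group sits on C7, the neighbour of C2, and C4 links C7 to C3. The partner is an aldehyde: C8 carries one hydrogen and a methoxyethyl chain, and it is double-bonded to O5. C3-C8 and C2-O5 are the new bonds. In the same step C4-C7 rises to a double bond, and C8-O5 drops to a single bond.

The step drawn here, read from left to right, is a hetero-Diels-Alder reaction of a diene with a heterodienophile.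

The forecaster reasoned that the furan ring would give up its stabilization on the way to the saddle point. It expected the aldehyde to be only moderately electrophilic. A barrier usual for a furan meeting a poorly activated partner would be the result. It reasoned that the strong carbon-oxygen pi bond and the lost ring stabilization would eat into the gain from two new sigma bonds, so the product should lie below the separated molecules.

Now fix what the word barrier is to mean.

The setting, unless another is named: electronic energy, ωB97M-V/def2-TZVP//B3LYP-D3(BJ)/def2-SVP, the gas phase, with a barrier measured from the separated molecules.

The calculation arrives at a 25.1 kcal/mol barrier above the separated molecules, in electronic energy at ωB97M-V/def2-TZVP//B3LYP-D3(BJ)/def2-SVP in the gas phase.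

The blind forecast of 27.0 kcal/mol for the barrier in electronic energy above the separated molecules at ωB97M-V/def2-TZVP//B3LYP-D3(BJ)/def2-SVP in the gas phase was 1.9 kcal/mol too high, which counts as a hit.

Go one kind of energy further and the same saddle point shows a 27.0 kcal/mol barrier above the separated molecules, in electronic energy with zero-point energy at ωB97M-V/def2-TZVP//B3LYP-D3(BJ)/def2-SVP in the gas phase. Enthalpy comes next, with a 26.1 kcal/mol barrier above the separated molecules, in enthalpy at ωB97M-V/def2-TZVP//B3LYP-D3(BJ)/def2-SVP in the gas phase.

The free energy of activation is the difference in free energy between the saddle point and the separated molecules, at a chosen temperature and standard state.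

The first such number is a 40.3 kcal/mol barrier above the separated molecules, in free energy (harmonic, 1 atm) at ωB97M-V/def2-TZVP//B3LYP-D3(BJ)/def2-SVP in the gas phase. Treating the low modes differently brings a 41.1 kcal/mol barrier above the separated molecules, in free energy (low modes after Grimme, 1 atm) at ωB97M-V/def2-TZVP//B3LYP-D3(BJ)/def2-SVP in the gas phase. The other standard state brings a 38.4 kcal/mol barrier above the separated molecules, in free energy (harmonic, 1 M) at ωB97M-V/def2-TZVP//B3LYP-D3(BJ)/def2-SVP in the gas phase. With both choices made, the saddle point carries a 39.2 kcal/mol barrier above the separated molecules, in free energy (low modes after Grimme, 1 M) at ωB97M-V/def2-TZVP//B3LYP-D3(BJ)/def2-SVP in the gas phase.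

Now keep the geometries and change the method.

Level after level on the same structures (the saddle point and the minima on both sides, from B3LYP-D3(BJ)/def2-SVP), the barrier in electronic energy above the separated molecules in the gas phase reads 22.4 kcal/mol at B3LYP-D3(BJ)/def2-SVP, 26.6 kcal/mol at M06-2X/def2-TZVP, 24.2 kcal/mol at ωB97X-D/def2-SVP and 25.1 kcal/mol at ωB97M-V/def2-TZVP.

Taken one at a time, in electronic energy in the gas phase, the change from B3LYP-D3(BJ)/def2-SVP to M06-2X/def2-TZVP//B3LYP-D3(BJ)/def2-SVP raises the barrier, counted from the separated molecules, by 4.2 kcal/mol. In the same way, in electronic energy in the gas phase, the change from B3LYP-D3(BJ)/def2-SVP to ωB97X-D/def2-SVP//B3LYP-D3(BJ)/def2-SVP raises the barrier, counted from the separated molecules, by 1.8 kcal/mol.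

Solvent comes last. To begin with, at B3LYP-D3(BJ)/def2-SVP, in electronic energy, a conductor-like polarizable continuum model of toluene in place of the gas phase moves the barrier, counted from the separated molecules, by 0.6 kcal/mol: the two values count as about the same. Next, at B3LYP-D3(BJ)/def2-SVP, in electronic energy, the SMD (solvation model based on density) continuum model of toluene in place of the gas phase moves the barrier, counted from the separated molecules, by 0.6 kcal/mol: the two values count as about the same. Finally, at B3LYP-D3(BJ)/def2-SVP, in electronic energy, the SMD (solvation model based on density) continuum model of acetonitrile in place of the gas phase moves the barrier, counted from the separated molecules, by 0.7 kcal/mol: the two values count as about the same.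

And where does the step lead? It closes with a -4.6 kcal/mol reaction energy between the separate, relaxed molecules of the two sides, in electronic energy at ωB97M-V/def2-TZVP//B3LYP-D3(BJ)/def2-SVP in the gas phase.

The blind forecast of -5.0 kcal/mol for the reaction energy in electronic energy between the separate, relaxed molecules of the two sides at ωB97M-V/def2-TZVP//B3LYP-D3(BJ)/def2-SVP in the gas phase was 0.4 kcal/mol too low, which counts as a hit.

The path itself shows a 2.9 kcal/mol reaction energy between the minima at the two ends of the path, in electronic energy at ωB97M-V/def2-TZVP//B3LYP-D3(BJ)/def2-SVP in the gas phase.

It also shows an 8.6 kcal/mol reaction energy between the minima at the two ends of the path, in electronic energy at B3LYP-D3(BJ)/def2-SVP in the gas phase.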